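`C[C:9]#[N+:2][O-:7].C[C:5]1=[CH:3]CCCC1=O`

C9-C5 and O7-C3 are the two bonds to make in `C[C:9]#[N+:2][O-:7].C[C:5]1=[CH:3]CCCC1=O>>C[C:9]1=[N:2][O:7][C@H:3]2CCCC(=O)[C@@:5]12C`. Nothing on the left is cut outright. C9-N2 drops to a double bond, and C5-C3 drops to a single bond. N2-O7 is drawn as a single bond on both sides of the arrow.

I read a drawing like this the way I read any cycloaddition: see what each molecule brings, then count what the new ring needs. The small molecule is a nitrile oxide, `C[C:9]#[N+:2][O-:7]`, with a methyl group on C9, a triple bond from C9 to N2, a plus charge on N2 and a minus charge on O7. The other is a six-membered ring ketone, `C[C:5]1=[CH:3]CCCC1=O`, with a double bond between C5 and C3. C5 carries a methyl group and is bonded to the ketone carbon. C3 carries one hydrogen and is bonded to a methylene of the ring.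

The product as drawn tells which end goes where: C9 is bonded to C5, the carbon with the methyl group, and O7 is bonded to C3. C9, N2, O7, C3 and C5 make a five-membered ring in the product, fused to the six-membered carbon ring through C5-C3. The formal charges on N2 and O7 are gone. C5 now has four carbon neighbours: its methyl group, C9, C3 and the ketone carbon. C3 bears O7, C5, a ring methylene and its one hydrogen. Both are stereocentres in the product as drawn. The saddle point between the two sides has C9, N2, O7, C3 and C5 in a ring of five atoms. How high is that saddle point?

No structure was relaxed in a solvent: each number there rests on single points at the gas-phase geometries and is set against the gas phase; energies are electronic, at B3LYP-D3(BJ)/def2-SVP, the barrier counted from the complex of the two partners; 0.5 kcal/mol or less counts as about the same. The calculation finds a barrier of 16.6 kcal/mol in the gas phase for this addition across C5-C3. The ketone group is drawn the same on both sides of the arrow. For acetonitrile, the conductor-like model raises the barrier by 0.3 kcal/mol; SMD raises it by 0.4 kcal/mol: both count as about the same as in the gas phase. The methyl group on C9 stays on C9 in the product. For toluene, the conductor-like model raises the barrier by 0.1 kcal/mol; SMD raises it by 0.7 kcal/mol: the first counts as about the same as in the gas phase. Between the two solvents in the conductor-like model the barrier differs by 0.2 kcal/mol, which counts as about the same. Charges are IAO charges. The labelled atoms are C9, N2 and O7 of the nitrile oxide and C5 and C3 of the ring ketone; at them C9-C5 and O7-C3 form, C9-N2 drops to a double bond, C5-C3 drops to a single bond, and N2-O7 is drawn single on both sides. At the transition state the labelled atoms bear 0.16 e less charge, signs aside, than at the reactant end of the path. In every 100 steps computed alike whose labelled atoms bear over 0.10 e less charge, signs aside, at the transition state, acetonitrile in the conductor-like model lowers the barrier in 31, raises it in 34 and leaves it about the same in 35: this step belongs to the 35 with about the same barrier; in SMD acetonitrile leaves this step's barrier about the same.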